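I start with what sits on the reacting atoms: `COC(=O)O[C:8](=[CH2:4])[CH2:1][CH2:9][C:7](OC(=O)OC)=[CH2:2]>>COC(=O)O[C:8]([CH2:4][CH2:2][C:7](OC(=O)OC)=[CH2:9])=[CH2:1]`

A carbonate group hangs through its oxygen on C8, and another hangs the same way on C7. C4 and C2 are bare methylene ends, double-bonded to C8 and C7. C1 and C9 are methylene carbons bonded to each other.

Now I commit to the bond changes. C4-C2 forms and C1-C9 breaks.

The step drawn here, read from left to right, is a Cope rearrangement.

The molecules on the two sides of this step are the same, though atoms have changed places: the step is degenerate.

The reacting atoms form a ring of six atoms at the saddle point, and that ring is a boat.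

How high should this climb be? The forecaster reasoned that C8 and C7 would carry the most radical-like character at the saddle point. It expected the oxygen lone pairs there to pull the barrier below that of the unsubstituted diene. The forecaster thought a carbonate oxygen a weaker donor than a simple alkoxy group, so it expected a moderate lowering. It expected the boat to pay a penalty over the chair from eclipsing of the two allyl halves and from the two carbonate groups coming close. The forecaster reasoned that the two ends are one molecule with permuted labels and should lie level in energy.

I need a convention before any energy: the level is ωB97M-V/def2-TZVP//B3LYP-D3(BJ)/def2-SVP in the gas phase, the energies are given in electronic energy and a barrier is counted from the reactant at its lowest located minimum, unless something else is named. The climb comes out as a barrier of 46.9 kcal/mol above the reactant at its lowest located minimum, in electronic energy at ωB97M-V/def2-TZVP//B3LYP-D3(BJ)/def2-SVP in the gas phase. On the height of that climb, the blind forecast of 38.0 kcal/mol for the barrier in electronic energy above the reactant at its lowest located minimum at ωB97M-V/def2-TZVP//B3LYP-D3(BJ)/def2-SVP in the gas phase proved 8.9 kcal/mol too low.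

Now I change the kind of energy. Adding zero-point energy gives me a barrier of 45.1 kcal/mol above the reactant at its lowest located minimum, in electronic energy with zero-point energy at ωB97M-V/def2-TZVP//B3LYP-D3(BJ)/def2-SVP in the gas phase. Enthalpy brings a barrier of 44.9 kcal/mol above the reactant at its lowest located minimum, in enthalpy at ωB97M-V/def2-TZVP//B3LYP-D3(BJ)/def2-SVP in the gas phase. Free energy gives a barrier of 45.1 kcal/mol above the reactant at its lowest located minimum, in free energy (harmonic, 1 atm) at ωB97M-V/def2-TZVP//B3LYP-D3(BJ)/def2-SVP in the gas phase.

The treatment of low modes after Grimme gives each vibration an entropy between that of a harmonic oscillator and that of a free rotor, the softer the vibration the closer to the rotor, while zero-point energy and enthalpy stay harmonic. With that treatment and the other standard state I have a barrier of 45.1 kcal/mol above the reactant at its lowest located minimum, in free energy (low modes after Grimme, 1 M) at ωB97M-V/def2-TZVP//B3LYP-D3(BJ)/def2-SVP in the gas phase.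

Next I keep the geometries and change the level. With the saddle point and the minima on both sides kept as optimised at B3LYP-D3(BJ)/def2-SVP, the barrier in electronic energy above the reactant at its lowest located minimum in the gas phase comes to 40.7 kcal/mol at B3LYP-D3(BJ)/def2-SVP, 40.1 kcal/mol at B3LYP-D3(BJ)/def2-TZVP, 47.2 kcal/mol at ωB97X-D/6-311+G(d,p), 47.5 kcal/mol at ωB97X-D/def2-TZVP and 46.9 kcal/mol at ωB97M-V/def2-TZVP.

Solvent comes last. The barrier, counted from the reactant at its lowest located minimum, falls by 1.5 kcal/mol on the way from the gas phase into a conductor-like polarizable continuum model of acetonitrile, at B3LYP-D3(BJ)/def2-SVP, in electronic energy. Then I turn to the other solvent, where the barrier, counted from the reactant at its lowest located minimum, moves by 0.8 kcal/mol on the way from the gas phase into a conductor-like polarizable continuum model of toluene, at B3LYP-D3(BJ)/def2-SVP, in electronic energy: the two values count as about the same.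

Where does the step lead? The path has a reaction energy of -1.4 kcal/mol between the minima at the two ends of the path, in electronic energy at ωB97M-V/def2-TZVP//B3LYP-D3(BJ)/def2-SVP in the gas phase. The step shows a reaction energy of 0.5 kcal/mol between the reactant and the product, each at its lowest located minimum, in electronic energy at ωB97M-V/def2-TZVP//B3LYP-D3(BJ)/def2-SVP in the gas phase. The blind forecast of 0.0 kcal/mol for the reaction energy in electronic energy between the reactant and the product, each at its lowest located minimum at ωB97M-V/def2-TZVP//B3LYP-D3(BJ)/def2-SVP in the gas phase proved 0.5 kcal/mol too low, which counts as a hit.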